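What does this step do to its atoms, and how should I read a barrier given for it?

Let us begin with the groups that sit on or next to the reacting atoms, as drawn in `C[C:9](=[CH2:8])[C:7](C)=[CH2:6].c1coc([C:4](c2ccco2)=[S:5])c1>>C[C:9]1=[C:7](C)[CH2:6][S:5][C:4](c2ccco2)(c2ccco2)[CH2:8]1`.

As drawn, from left to right, this step is a hetero-Diels-Alder reaction of a diene with a thiocarbonyl compound.

The diene is a chain of four carbons, C8, C9, C7 and C6, with double bonds at C8-C9 and C7-C6 and a single bond at C9-C7. C8 and C6 are the chain ends, and each is a methylene carbon with two hydrogens. Next to them, C9 and C7 each bear one methyl group.

The thiocarbonyl compound has its double bond between C4 and S5. C4 bears two furan rings, each joined through the ring carbon next to its oxygen. S5 is bonded to C4 alone.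

Two bonds form, and each joins a chain end to one atom of the thiocarbonyl group: C8-C4 forms at the carbon, and C6-S5 forms at the sulfur. In the same step, C4-S5 drops to a single bond, C8-C9 drops to a single bond, C7-C6 drops to a single bond, and C9-C7 rises to a double bond.

The new molecule, `C[C:7]1=[C:9](C)[CH2:8][C:4](c2ccco2)(c2ccco2)[S:5][CH2:6]1`, is a six-membered ring of five carbons and one sulfur. C4 now bears S5, C8 and both furan rings, while S5 now links C4 to C6.

Both barriers start from the separated molecules; B3LYP-D3(BJ)/def2-SVP is the level of geometries, harmonic frequencies and energies alike; the gases are ideal, 1 atm each, 298.15 K; in this class two molecules meet at the saddle point. To reach a free energy of activation the electronic barrier is corrected for zero-point energy, for thermal enthalpy and, through minus the temperature times its change, for entropy. This step shows 6.4 kcal/mol as electronic barrier and 19.0 kcal/mol in free energy, hence a correction of +12.6 kcal/mol. By itself the entropy term is +12.6 kcal/mol: two molecules that moved freely are one unit at the saddle point, and that motion is now vibration. The corrections of 148 counted steps of the class have a median of +14.7 kcal/mol; four fifths lie from +13.8 kcal/mol to +15.8 kcal/mol; the step told here lies under that range. Expect a further step's barrier in free energy to be its electronic barrier plus 14.7 kcal/mol, with a margin of 1.1 kcal/mol, as in at least four of five counted steps of the class. Applied here the rule yields 21.1 kcal/mol, the calculation 19.0 kcal/mol; that leaves 2.1 kcal/mol, which is outside the margin.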